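Two bonds have to be made in `C1CC[CH:6]=[N+:2]([O-:7])C1.COC[C:1]#[C:8]C>>COC[C:1]1=[C:8](C)[O:7][N:2]2CCCC[C@H:6]21`: C6-C1 and O7-C8, and none is broken outright. The nitrone `[O-:7][N+:2]1=[CH:6]CCCC1` is a six-membered ring with one nitrogen in it. That nitrogen, N2, carries O7 and is double-bonded to C6; N2 bears the formal plus charge and O7 the formal minus. The alkyne `C[C:8]#[C:1]COC` is an open chain with a triple bond between C1 and C8. C1 carries the methoxymethyl group, and C8 carries the methyl group.

As drawn, from left to right, this step is a 1,3-dipolar cycloaddition of a nitrone to an alkyne.

Now read the right-hand side of the drawing. The product has a new five-membered ring that shares an edge with the old six-membered ring. C6, N2 and O7 come from the nitrone, and C1 and C8 come from the alkyne. The drawing joins C6 to the carbon with the methoxymethyl group and O7 to the carbon with the methyl group. C6-N2 drops to a single bond, and C1-C8 is drawn triple on the left and double on the right. C6 still carries its hydrogen and is drawn as a stereocentre. On the right, both formal charges are gone.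

Anyone planning this step wants to see the path from one end to the other. For the numbers that come next, unless the sentence names something else, read every energy as electronic energy at B3LYP-D3(BJ)/def2-SVP in the gas phase and every barrier as measured from the complex of the two partners. Also, the bond orders are of Wiberg's kind, in the IAO basis.

On the climb, look at the gaps C6-C1 and O7-C8. 24% of the way along the stretch of the path in which the bonds change, the electronic energy at B3LYP-D3(BJ)/def2-SVP in the gas phase lies 10.6 kcal/mol above the complex of the two partners; C6-C1 measures 2.48 Å (bond order 0.13), O7-C8 measures 2.34 Å (0.13).

Where does the transition state lie? 44% of the stretch of the path in which the bonds change lies before the transition state.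

How high is the barrier? The calculation gives a barrier that comes to 13.4 kcal/mol in electronic energy above the complex of the two partners at B3LYP-D3(BJ)/def2-SVP in the gas phase. Beside it stands a barrier that comes to 16.1 kcal/mol in electronic energy above the complex of the two partners at ωB97M-V/def2-TZVP//B3LYP-D3(BJ)/def2-SVP in the gas phase. At the transition state the reacting atoms form a ring of five atoms.

How far have the two forming bonds come there? At the transition state the two forming bonds stand, on average, at 30% of their change in bond order; under 40% counts as early and over 60% as late, so it is early; the per cent of the stretch measures something else, the place on the way. Over the whole path, the path has a single stage.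

Now look again at the gaps C6-C1 and O7-C8. 76% of the way along the stretch of the path in which the bonds change, the electronic energy at B3LYP-D3(BJ)/def2-SVP in the gas phase lies 3.4 kcal/mol below the complex of the two partners; C6-C1 measures 1.84 Å (bond order 0.76), O7-C8 measures 1.72 Å (0.73). At 76% of that stretch the path is not yet at its end: the energy there lies 37.1 kcal/mol above the minimum at the product end of the path. The whole step comes to a reaction energy of -40.5 kcal/mol in electronic energy between the minima at the two ends of the path at B3LYP-D3(BJ)/def2-SVP in the gas phase.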